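`[c:8]1([c:9]([c:5]([F:7])ccc1)-[n:1]1[c:4]2c(c[n:2]1)c(nn[cH:6]2)Nc1c(ccc(C(NC2CC2)=O)c1)C)[F:3]`

How high is the barrier when the fluorinated phenyl ring turns about N1-C9? Start with the drawing: `[c:8]1([c:9]([c:5]([F:7])ccc1)-[n:1]1[c:4]2c(c[n:2]1)c(nn[cH:6]2)Nc1c(ccc(C(NC2CC2)=O)c1)C)[F:3]`. The moving part is the N1-C9 bond, which joins a phenyl ring to N1 of a pyrazole ring fused to a diazine ring. That diazine ring also carries a nitrogen link to a methyl-bearing benzene ring, and that benzene ring holds an amide with a cyclopropyl group on its nitrogen. H6 sits on the diazine carbon bonded to C4. The step is a biaryl-type turn through the plane. Of the four atoms beside the axis, C5 bears a fluorine, C8 bears a fluorine, C4 belongs to a fused ring and N2 is bare. Going through the plane brings C4 past C8 and N2 past C5. The geometries and energies rest on OrbMol v2, a neural network potential. Before we read the results, let us follow a forecast made from the drawing alone.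

The forecaster noted that N1 sat in a five-membered ring, whose wide outer angles ought to ease contacts around the axis, yet judged the edges of the bond quite different. On the N2 edge, the forecaster saw no steric bulk for F7 to meet, only repulsion between lone pairs. On the other edge, the forecaster reasoned that the ring carbon carrying H6 pushed that hydrogen toward the aryl group, pressing F3 against it in the flat form. This contact was taken as the main steric cost, softened by the small size of fluorine and the partly positive hydrogen on an electron-poor ring. Flattening, the forecaster thought, gained some conjugation, though little with such an electron-poor aryl ring. The start was therefore judged strongly twisted but short of perpendicular, as the contacts seemed mild and some overlap survived. The forecaster then built the barrier from the hydrogen and fluorine clash, the lone pair repulsion and the angle bending that relieved them, offset by the conjugation gain.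

Now turn to the calculation, and follow the ring through its motion. The twist about N1-C9 runs from about 60° in the first minimum to 2° at the transition state and to about 65° in the second minimum. The dihedral angle C4-N1-C9-C5 measures -177° at the transition state. For the twist at the start the guess stood at 65°, about 5° too wide. Next come the atoms that meet as the ring passes through. On the edge where C4 faces C8, the closest contact at the saddle point is H6···F3 at 1.97 Å. On the edge where N2 faces C5, the closest contact at the saddle point is N2···F7 at 2.49 Å. Further readings complete the geometry. N1-C9 is 1.43 Å at the saddle point, against 1.41 Å in the first minimum and 1.41 Å in the second minimum. The angle N1-C9-C5 is 122° in the first minimum, 122° at the saddle point and 121° in the second minimum. The potential imitates ωB97M-V in def2-TZVPD.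

Now we can answer the question. Gas-phase electronic energy is meant, measured from the starting form, unless noted. The computation gives a 12.3 kcal/mol barrier in electronic energy. The barrier comes from a single starting conformer. It also gives 13.3 kcal/mol as the free energy of activation at 298 K (low modes treated after Grimme). The forecast of 8.5 kcal/mol for the barrier in electronic energy turned out 3.8 kcal/mol too low. The end lies at 0.0 kcal/mol in electronic energy against the start, which counts as level. In free energy at 298 K, end minus start is 0.2 kcal/mol. A turn in the opposite sense is equivalent in the drawing, as one ring is symmetric about the axis, and was not computed.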